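Two bonds have to be made in `C[C:8]1=[N+:2]([O-:4])CCC1.C/[CH:7]=[CH:1]/[N+](=O)[O-]>>C[C@@:8]12CCC[N:2]1[O:4][C@@H:1]([N+](=O)[O-])[C@@H:7]2C`: C8-C7 forms and O4-C1 forms. As drawn, from left to right, this step is a 1,3-dipolar cycloaddition of a nitrone to an alkene. And what has to be broken? The drawing shows no bond cut outright, yet C8-N2 drops to a single bond and C7-C1 drops to a single bond.

Take nothing on trust, and check the drawing atom by atom. On the nitrone, C8 carries a methyl group and sits in a five-membered ring with N2. N2 bears the formal positive charge, and O4, bonded to N2, bears the formal negative one. On the alkene, C7 carries a methyl group, C1 carries the nitro group, and the double bond joins the two. In the drawn product, C8 has lost its double bond and holds its methyl group, N2, C7 and a ring carbon. C1 holds the nitro group and O4. The atoms C8, N2, O4, C1 and C7 close a new ring, and the old ring stays, sharing C8 and N2 with it. The formal charges on N2 and O4 are gone, while the nitro group keeps its own.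

The drawing gives only the two ends; the way between them has to be walked. Every energy on that way needs its terms stated: the setting, unless another is named: electronic energy, B3LYP-D3(BJ)/def2-SVP, the gas phase, with a barrier measured from the complex of the two partners. The same care goes for the bonds: the bond orders are of Wiberg's kind, in the IAO basis.

How far apart do C8 and C7 stand on the climb, and O4 and C1? 26% into the stretch of the path in which the bonds change, the electronic energy at B3LYP-D3(BJ)/def2-SVP in the gas phase stands at 12.0 kcal/mol above the complex of the two partners; C8-C7 is 2.34 Å long (bond order 0.21), O4-C1 is 2.25 Å long (0.17). Where does the transition state of this exo path lie, with the reacting atoms C8, N2, O4, C1 and C7 in a ring of five? The transition state lies at 48% of the stretch of the path in which the bonds change. How high must these atoms climb to reach it? The computed climb is a barrier that comes to 16.3 kcal/mol in electronic energy above the complex of the two partners at B3LYP-D3(BJ)/def2-SVP in the gas phase. Beside it the calculation places a barrier that comes to 19.3 kcal/mol in electronic energy above the complex of the two partners at ωB97M-V/def2-TZVP//B3LYP-D3(BJ)/def2-SVP in the gas phase. How far have C8-C7 and O4-C1 come at that point? The two forming bonds have made 43% of their change in bond order at the transition state, on average: by that measure (under 40% early, over 60% late) it is central; where it lies on the way, in per cent of the stretch, is another measure. The path runs in one stage.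

On the far side of the saddle point, how long are C8-C7 and O4-C1? 99% into the stretch of the path in which the bonds change, the electronic energy at B3LYP-D3(BJ)/def2-SVP in the gas phase stands at 9.5 kcal/mol below the complex of the two partners; C8-C7 is 1.59 Å long (bond order 0.93), O4-C1 is 1.43 Å long (0.96). At 99% of that stretch the path is not yet at its end: the energy there lies 4.3 kcal/mol above the minimum at the product end of the path. The calculation gives a reaction energy that comes to -13.8 kcal/mol in electronic energy between the minima at the two ends of the path at B3LYP-D3(BJ)/def2-SVP in the gas phase.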